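Take the ring of five reacting atoms at the saddle point of `FC(F)(F)c1cccc([C:8]#[N+:1][O-:5])c1.O=C[C:7](Cl)=[CH2:4]>>O=C[C@:7]1(Cl)[O:5][N:1]=[C:8](c2cccc(C(F)(F)F)c2)[CH2:4]1`: C8, N1, O5, C7 and C4. As drawn, from left to right, this step is a 1,3-dipolar cycloaddition of a nitrile oxide to an alkene. What can be read off the drawing alone? In `[O-:5][N+:1]#[C:8]c1cccc(C(F)(F)F)c1`, C8 carries the six-membered ring with the trifluoromethyl group and is joined to N1, which bears O5. In `[CH2:4]=[C:7](Cl)C=O`, C7 carries chlorine and the formyl group, and C4 is a methylene end. C8-C4 forms, O5-C7 forms, N1-C8 drops from a triple to a double bond, and C4-C7 drops to a single bond. The drawn product holds a five-membered ring of O5, N1, C8, C4 and C7. The saddle point is s-cis: the oxygen of the carbonyl group on C7 stands on the same side of its bond to C7 as the double bond C4-C7.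

Where does that saddle point come from? It and the minima on both sides were optimised at B3LYP-D3(BJ)/def2-SVP, and every other level here is a single point on those geometries. A barrier is always a barrier at some level. So what has to be known? How high is the barrier at each level, and how far does the number differ from one level to the next? The setting, unless another is named: electronic energy, B3LYP-D3(BJ)/def2-SVP, the gas phase, with a barrier measured from the complex of the two partners.

The shifts come before the barriers. Change the basis set alone: from B3LYP-D3(BJ)/def2-SVP to B3LYP-D3(BJ)/6-31G(d)//B3LYP-D3(BJ)/def2-SVP the barrier, counted from the complex of the two partners, falls by 1.3 kcal/mol; both barriers are in electronic energy in the gas phase. Now change the functional and keep the basis set of the geometry's own level: from B3LYP-D3(BJ)/def2-SVP to PBE0-D3(BJ)/def2-SVP//B3LYP-D3(BJ)/def2-SVP the barrier, counted from the complex of the two partners, moves by 0.5 kcal/mol: the two values count as about the same; both barriers are in electronic energy in the gas phase. What of another basis set with that same functional? Here from B3LYP-D3(BJ)/def2-SVP to PBE0-D3(BJ)/def2-TZVP//B3LYP-D3(BJ)/def2-SVP the barrier, counted from the complex of the two partners, moves by 0.2 kcal/mol: the two values count as about the same; both barriers are in electronic energy in the gas phase. Last comes a different functional on that same basis set: from B3LYP-D3(BJ)/def2-SVP to M06-2X/def2-TZVP//B3LYP-D3(BJ)/def2-SVP the barrier, counted from the complex of the two partners, rises by 6.5 kcal/mol; both barriers are in electronic energy in the gas phase.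

What, then, are the barriers themselves? The geometry's own level yields an 11.3 kcal/mol barrier in electronic energy above the complex of the two partners at B3LYP-D3(BJ)/def2-SVP in the gas phase. Its companion with the other basis set yields a 10.0 kcal/mol barrier in electronic energy above the complex of the two partners at B3LYP-D3(BJ)/6-31G(d)//B3LYP-D3(BJ)/def2-SVP in the gas phase. Next in the same order stands a 10.8 kcal/mol barrier in electronic energy above the complex of the two partners at PBE0-D3(BJ)/def2-SVP//B3LYP-D3(BJ)/def2-SVP in the gas phase. After it the calculation has an 11.5 kcal/mol barrier in electronic energy above the complex of the two partners at PBE0-D3(BJ)/def2-TZVP//B3LYP-D3(BJ)/def2-SVP in the gas phase. The list closes with a 17.8 kcal/mol barrier in electronic energy above the complex of the two partners at M06-2X/def2-TZVP//B3LYP-D3(BJ)/def2-SVP in the gas phase.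

One question remains: what energy lies between the two ends of the path at each level? The geometry's own level yields a reaction energy that comes to -37.7 kcal/mol in electronic energy between the minima at the two ends of the path at B3LYP-D3(BJ)/def2-SVP in the gas phase. Then comes a reaction energy that comes to -41.3 kcal/mol in electronic energy between the minima at the two ends of the path at B3LYP-D3(BJ)/6-31G(d)//B3LYP-D3(BJ)/def2-SVP in the gas phase. Next stands a reaction energy that comes to -44.7 kcal/mol in electronic energy between the minima at the two ends of the path at PBE0-D3(BJ)/def2-SVP//B3LYP-D3(BJ)/def2-SVP in the gas phase. After it the calculation has a reaction energy that comes to -43.7 kcal/mol in electronic energy between the minima at the two ends of the path at PBE0-D3(BJ)/def2-TZVP//B3LYP-D3(BJ)/def2-SVP in the gas phase. The list closes with a reaction energy that comes to -42.0 kcal/mol in electronic energy between the minima at the two ends of the path at M06-2X/def2-TZVP//B3LYP-D3(BJ)/def2-SVP in the gas phase.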